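`CCOC(=O)[C@:1](C)([CH2:3][CH:4]=[CH2:5])[CH:2]=[CH2:8]`

Let us start with the bonds. C5-C8 forms and C3-C1 breaks. Around them the double bonds shift: C4-C3 rises to a double bond, C1-C2 rises to a double bond, C5-C4 drops to a single bond, and C2-C8 drops to a single bond. We draw the reactant, `CCOC(=O)[C@:1](C)([CH2:3][CH:4]=[CH2:5])[CH:2]=[CH2:8]`, with C1 as the quaternary carbon that carries the ester group, a methyl group, the allyl arm through C3 and the vinyl arm through C2. The product is `CCOC(=O)/[C:1](C)=[CH:2]/[CH2:8][CH2:5][CH:4]=[CH2:3]`, where C1 has become an alkene carbon next to the ester group and the allyl unit is now attached through C5 to C8.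

At the saddle point the reacting atoms C1, C2, C8, C5, C4 and C3 form a ring of six atoms, and the optimised structure has it as a chair.

What do we want to know? How high is the barrier of this step, what is the reaction energy, and how do both numbers depend on the level at which we evaluate them? We fix our convention before any number goes on the board: the level is B3LYP-D3(BJ)/def2-SVP in the gas phase and the energies are given in electronic energy, unless something else is named; a barrier is counted from the reactant at its lowest located minimum.

For the geometry's own level we write down a 27.1 kcal/mol barrier in electronic energy above the reactant at its lowest located minimum at B3LYP-D3(BJ)/def2-SVP in the gas phase. Beside it goes a reaction energy of -6.0 kcal/mol in electronic energy between the separate, relaxed molecules of the two sides at B3LYP-D3(BJ)/def2-SVP in the gas phase.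

Now we keep those structures and take the other levels as single points, one name at a time. The next line on the board is a 32.5 kcal/mol barrier in electronic energy above the reactant at its lowest located minimum at M06-2X/def2-TZVP//B3LYP-D3(BJ)/def2-SVP in the gas phase. Against our starting line, in electronic energy in the gas phase, the change from B3LYP-D3(BJ)/def2-SVP to M06-2X/def2-TZVP//B3LYP-D3(BJ)/def2-SVP raises the barrier, counted from the reactant at its lowest located minimum, by 5.4 kcal/mol. The two sides are then separated by a reaction energy of -4.0 kcal/mol in electronic energy between the separate, relaxed molecules of the two sides at M06-2X/def2-TZVP//B3LYP-D3(BJ)/def2-SVP in the gas phase.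

We move on to the next name, with the basis set of the geometry, and the calculation finds a 35.0 kcal/mol barrier in electronic energy above the reactant at its lowest located minimum at ωB97X-D/def2-SVP//B3LYP-D3(BJ)/def2-SVP in the gas phase. Here, in electronic energy in the gas phase, the change from B3LYP-D3(BJ)/def2-SVP to ωB97X-D/def2-SVP//B3LYP-D3(BJ)/def2-SVP raises the barrier, counted from the reactant at its lowest located minimum, by 7.8 kcal/mol. With it comes a reaction energy of -5.5 kcal/mol in electronic energy between the separate, relaxed molecules of the two sides at ωB97X-D/def2-SVP//B3LYP-D3(BJ)/def2-SVP in the gas phase.

One entry remains, and it is a 34.6 kcal/mol barrier in electronic energy above the reactant at its lowest located minimum at ωB97X-D/def2-TZVP//B3LYP-D3(BJ)/def2-SVP in the gas phase. Its companion is a reaction energy of -5.4 kcal/mol in electronic energy between the separate, relaxed molecules of the two sides at ωB97X-D/def2-TZVP//B3LYP-D3(BJ)/def2-SVP in the gas phase. As for the difference from where we began, in electronic energy in the gas phase, the change from B3LYP-D3(BJ)/def2-SVP to ωB97X-D/def2-TZVP//B3LYP-D3(BJ)/def2-SVP raises the barrier, counted from the reactant at its lowest located minimum, by 7.5 kcal/mol.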